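`Clc1ccccc1/[CH:4]=[S+:3]/[O-:2].CS[CH:7]=[CH2:9]>>CS[C@H:7]1[O:2][S:3][C@H:4](c2ccccc2Cl)[CH2:9]1`

`Fc1c(F)c(F)c(/[CH:4]=[S+:3]/[O-:2])c(F)c1F.CS[CH:7]=[CH2:9]>>CS[C@H:7]1[O:2][S:3][C@H:4](c2c(F)c(F)c(F)c(F)c2F)[CH2:9]1`

As drawn, from left to right, either reaction is a 1,3-dipolar cycloaddition of a sulfine (a thiocarbonyl oxide) to an alkene.

The single change between the two structures is the aryl group on C4: the 2-chlorophenyl member carries a benzene ring with one chlorine atom on a carbon next to the point of attachment, and the pentafluorophenyl member carries a ring with a fluorine atom on each of the five remaining ring carbons. C4 gains a bond in the reaction; the varied group stands directly on a reacting atom. The rest of the drawing is common to both members. The sulfine is a chain of three heavy atoms, C4, S3 and O2: C4 bears its aryl group and one hydrogen and is doubly bonded to S3, which carries the formal positive charge, while O2 is singly bonded to S3 and carries the formal negative charge. The alkene partner has a double bond between C7 and C9; C7 bears a methylthio group and one hydrogen, and C9 is a methylene end. Two bonds form: C4-C9 and O2-C7. No bond breaks as drawn. C4-S3 and C9-C7 each drop to a single bond. The product of each member is a neutral five-membered ring of O2, S3, C4, C9 and C7, with the aryl group on C4, the methylthio group on C7 and the methylene unit C9 between them.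

The numbers compared are electronic energies in the gas phase; at 1.0 kcal/mol or less a gap counts as too close to call; the two barriers have the same kind of zero: the separated molecules; the energies at both levels rest on the geometries optimised at B3LYP-D3(BJ)/def2-SVP.

For the 2-chlorophenyl member the barrier at M06-2X/def2-TZVP is 10.8 kcal/mol, for the pentafluorophenyl member it is 12.5 kcal/mol; the 2-chlorophenyl member's is the lower by 1.7 kcal/mol.

The 2-chlorophenyl member's barrier stands at 11.1 kcal/mol and the pentafluorophenyl member's at 12.9 kcal/mol at ωB97M-V/def2-TZVP, a gap of 1.8 kcal/mol with the 2-chlorophenyl member as the lower.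

The barriers move by +0.3 kcal/mol for the 2-chlorophenyl member and by +0.4 kcal/mol for the pentafluorophenyl member between M06-2X/def2-TZVP and ωB97M-V/def2-TZVP; the gap between the two, counted as the pentafluorophenyl member's barrier less the 2-chlorophenyl member's, changes from +1.7 kcal/mol to +1.8 kcal/mol, by 0.1 kcal/mol.

Across 481 counted pairs of 378 reactions in this class, a barrier's move has a median size of 0.3 kcal/mol, a gap's move one of 0.2 kcal/mol, and eight of ten gaps move by no more than 0.4 kcal/mol; the order that is called at M06-2X/def2-TZVP, in 337 pairs, stands at ωB97M-V/def2-TZVP in 320, is turned round in none and is too close to call in 17; this pair is one of those counted.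

For a further pair of this class, the gap at M06-2X/def2-TZVP stands for the gap at ωB97M-V/def2-TZVP, give or take 0.4 kcal/mol in eight cases of ten; the barriers themselves move somewhat further: 0.3 kcal/mol in the median against 0.2 kcal/mol, less than twice as far; none of these numbers says how accurate either level is.

The gap of this pair moves by 0.1 kcal/mol, which lies within the 0.4 kcal/mol that covers eight cases of ten; the pair's order holds: the 2-chlorophenyl member has the lower barrier at M06-2X/def2-TZVP and at ωB97M-V/def2-TZVP.

How often such an estimate holds was counted on some computed cases of the class; for further cases it may hold less often.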